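In `C[CH:8]=[CH2:1].CC[C:7](=O)[C:6]#N>>CC[C:7](=O)[CH2:1][CH:8](C)[C:6]#N`, C8-C6 and C1-C7 have to be made and C7-C6 has to be broken. A class means here the same pattern of bonds that form, break or change their order, between the same elements; its members are steps of two public data sets, computed anew.

What are you looking at on the left? One molecule, `[CH2:1]=[CH:8]C`, is propene, a chain of three carbons with one carbon-carbon double bond, C8-C1. C1 is the terminal end of that double bond, a methylene carbon with two hydrogens. C8 is the inner end; it bears one hydrogen and the methyl group. The other molecule, `CC[C:7](=O)[C:6]#N`, is an acyl cyanide. Which atoms matter in it? C7 is the carbonyl carbon; it bears the oxygen, an ethyl group and C6. C6 is the carbon of the cyano group, joined to C7 by a single bond and to its nitrogen by a triple bond.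

Which end of the double bond takes which partner? C6 goes to C8, the end with the methyl group, and C7 goes to C1, the methylene end. C7-C6 breaks, and C8-C1 drops to a single bond. At the saddle point the reacting atoms C8, C1, C7 and C6 form a ring of four atoms.

And the product, `CC[C:7](=O)[CH2:1][CH:8](C)[C:6]#N`? It has two new carbon-carbon bonds: C7, still a ketone carbon, now bears C1 in place of the cyano group, and C8 now bears the cyano group beside its methyl group and its hydrogen. The nitrogen, the carbonyl oxygen and the ethyl group take part in none of the bond changes.

Counted from the separated molecules: electronic energies, gas phase, geometries from B3LYP-D3(BJ)/def2-SVP throughout. This step's barrier is 48.8 kcal/mol at M06-2X/def2-TZVP and 48.7 kcal/mol at ωB97M-V/def2-TZVP: it moves by -0.1 kcal/mol. Over 189 steps of the class, computed alike, that change has a median of +0.1 kcal/mol; its middle eight tenths run from -1.0 kcal/mol to +1.5 kcal/mol: this step lies inside that span. The class's median move, +0.1 kcal/mol, is small: what counts on a next step of this class computed alike is the allowance: the barrier at M06-2X/def2-TZVP with the median added came within 1.4 kcal/mol of the barrier at ωB97M-V/def2-TZVP in eight of ten or more of these steps. This step's own sum, 48.9 kcal/mol, misses its barrier at ωB97M-V/def2-TZVP by 0.2 kcal/mol: within the allowance; without the median added the miss is 0.1 kcal/mol; this step is one of the 189 steps counted.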